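Which bonds have to be made and broken in `[CH-:3]=[N+:7]=[CH2:5].C[CH3:4]>>C[CH2:4][CH2:5][N:7]=[CH2:3]`, and how high is the barrier of this step?

The bonds to be made are C4-C5 and C3-H4, and the bond to be broken is C4-H4. The steps of one class all share one pattern of changing bonds between the same elements; in this step a carbon-carbon bond forms, a carbon-hydrogen bond forms, a carbon-hydrogen bond breaks and a carbon-nitrogen double bond becomes a single bond; the members are steps that start from two molecules, taken from a public data set and computed anew. Membership goes by the changing bonds and by which of them share an atom, not by what else the molecules bear; the largest member has 9 non-hydrogen atoms.

Start with the two molecules. The left one, `[CH-:3]=[N+:7]=[CH2:5]`, is an open chain of three heavy atoms with N7 in the middle, joined by a double bond to each of its two neighbours. N7 carries a formal positive charge. C3, at one end of the chain, carries a formal negative charge and one hydrogen, and C5, at the other end, is a methylene end with two hydrogens. The right one, `C[CH3:4]`, is ethane: C4 bears a methyl group and three hydrogens, and H4 is the one of these that reacts. Apart from hydrogens, that methyl group is the one substituent at the reacting atoms. In the step, C4-H4 breaks and C4-C5 forms at the methylene end of the chain. C3-H4 forms on the negatively charged end, and C5-N7 drops to a single bond. The product, `[CH2:3]=[N:7][CH2:5][CH2:4]C`, is a neutral molecule: new in it are a three-carbon chain on N7, ending in the methyl group, and a C3 that bears two hydrogens, H4 among them.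

Measured from the separated molecules, the two barriers share one level, B3LYP-D3(BJ)/def2-SVP, which also gave geometries and harmonic frequencies; each gas counts as ideal, 1 atm, 298.15 K; in this class two molecules meet at the saddle point. From electronic to Gibbs free energy a barrier adds three changes: zero-point energy, thermal enthalpy, and entropy times minus the temperature. +8.6 kcal/mol: that is the correction of this step, whose barrier is 39.3 kcal/mol in electronic energy and 47.9 kcal/mol in free energy. Taken alone the entropy term amounts to +10.2 kcal/mol; joining two freely moving molecules into one unit at the saddle point trades translation and rotation for vibration. Four in five of 47 counted steps of the class show a correction from +8.0 kcal/mol to +11.7 kcal/mol, median +9.7 kcal/mol; this step's correction lies inside that range. The rule to carry over: electronic barrier plus 9.7 kcal/mol gives the barrier in free energy, within 2.0 kcal/mol for at least four in five counted steps. Applied here the rule yields 49.0 kcal/mol, the calculation 47.9 kcal/mol; that leaves 1.1 kcal/mol, which is inside the margin.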